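Here is the step we talked about. `[Pd+:4]<-1([CH2:6][CH2:1]c2c3c(c(nc(n3)NC(C)C)NCc3ccco3)ccc2)<-[P:5](C)(c2c(cccc2)[P:3]1(C)C)C>>[PdH+:4]<-1<-2(<-[CH2:6]=[CH:1]2c2cccc3c(NCc4ccco4)nc(NC(C)C)nc23)<-[P:3](C)(C)c2c(cccc2)[P:5]1(C)C` Begin at the furan ring, at the far end of the drawing. The ring carbon beside its oxygen carries a methylene, and that methylene leads to an amine nitrogen on the pyrimidine half of a quinazoline. Further round that half, between its ring nitrogens, sits a second amine, this one with an isopropyl group. Now cross to the benzene half, to the carbon beside the ring fusion on the nitrogen side. From there a chain of methylene carbons runs to the metal: C1 hangs on the ring and holds H1 and a further hydrogen, and C6 links C1 to Pd4.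

The step is a beta-hydride elimination at cationic palladium. What else sits on the metal? In the starting complex Pd4 holds bis(dimethylphosphino)benzene. Each phosphorus of that chelate also holds a pair of methyl groups. The origin of the energies and coordinates is a neural network potential, OrbMol v2. Which atoms move? By the drawing, Pd4-H1 forms, and C1-H1 breaks; C1 joins Pd4 as part of the bound alkene.

The drawing leaves some things open. Does anything tie H1 to the metal before the step begins? At the start H1 and C1 are held by Pd4 in an agostic contact, which the drawing omits. Which group faces which phosphorus? At the start C6 stands across Pd4 from P3, at the end the former H1 from P5, and no rearranged form was examined. Does the charge have a partner in the calculation? The system holds one positive charge overall, and no counterion was included.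

Follow the hydrogen first. At the outset C1-H1 is 1.18 Å, at the top 1.70 Å. When does it settle on the metal? At the top Pd4-H1 is 1.60 Å, at the finish 1.58 Å. What do the carbons of the chain do along the way? Pd4-C1 passes from 2.34 Å at the outset to 2.28 Å at the top. Pd4-C6 is 2.03 Å at the outset, 2.14 Å at the top and 2.28 Å at the finish. C6-C1 passes from 1.50 Å at the outset to 1.41 Å at the top and to 1.37 Å at the finish. And the chelate, meanwhile? Pd4-P3 is 2.33 Å at the outset, 2.27 Å at the top and 2.22 Å at the finish. Pd4-P5 is 2.23 Å at the outset, 2.30 Å at the top and 2.33 Å at the finish.

Now the energies. OrbMol v2 aims to copy ωB97M-V/def2-TZVPD; a small network trained at this level on like steps corrected the electronic energies. Electronic energies include no zero-point energy, and a hydrogen moves in this step. Barriers count from the starting minimum, in gas-phase electronic energy. The climb to the top is an activation barrier of 5.8 kcal/mol. One initial conformer lies behind the barrier. The step ends 2.6 kcal/mol above its start.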